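Here is my question about `C[S:7]C.O=[N+]([O-])c1cccc([C:6](=[O:2])[O:5][OH:3])c1>>C[S:7](C)=[O:3].O=[N+]([O-])c1cccc([C:6]([OH:2])=[O:5])c1`: how far along its path does the saddle point lie, and where does that stand among steps of its kind?

Begin with the bonds that have to be made and broken. S7-O3 forms and H3-O2 forms, while O3-H3 breaks and O3-O5 breaks. The step drawn here, read from left to right, is an oxidation of a sulfide or thiophene at sulfur by a peracid.

Now take the two starting molecules one at a time and read them as drawn. The smaller one is dimethyl sulfide. Its S7 carries two methyl groups and has no bond to oxygen. The other molecule is the peracid, built on a benzene ring. C6 is bonded directly to that ring, and a nitro group stands on the ring in the meta position relative to C6. The nitro group is attached to none of the reacting atoms. Its nitrogen bears a formal plus charge and one of its oxygens a formal minus charge, and these are the only formal charges in the drawing, on either side of the arrow.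

Next, walk outward from the ring along the reacting chain. C6 has a double bond to O2 and a single bond to O5. O5 is joined by a single bond to O3, and O3 holds H3. The six named atoms of the peracid and the sulfide are therefore S7, O3, O5, C6, O2 and H3.

Now follow each of them across the arrow. O3 parts from both of its neighbours, O5 and H3, and ends up on S7. The sulfur then bears its two methyl groups and O3, and that molecule is dimethyl sulfoxide. H3 ends up on O2, which began as the carbonyl oxygen of the peracid and is now a hydroxyl oxygen. C6-O2 drops to a single bond. O5-C6 rises to a double bond, and O5, which was the inner oxygen of the peroxide link, becomes the new carbonyl oxygen. The second product is thus a benzoic acid that still has its nitro group in the meta position. None of the bonds in the methyl groups, the ring or the nitro group is among those that change.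

At B3LYP-D3(BJ)/def2-SVP in the gas phase: electronic energies, counted from the complex of the two partners; a bond's progress is the share made of its change in Wiberg bond order between the path's two ends. The barrier comes to 11.0 kcal/mol, the reaction energy to -46.6 kcal/mol. The saddle point in numbers: S7-O3 2.19 Å (bond order 0.42), H3-O2 1.73 Å (bond order 0.12), O3-H3 1.00 Å (bond order 0.74) and O3-O5 1.79 Å (bond order 0.54). At the saddle point the four forming and breaking bonds have come 24% of their way on the mean; its class, 74 steps computed alike, has a median of 26%, with eight of ten from 22% to 32%: this step lies inside that span. Of these steps the half with a reaction energy of -41.7 kcal/mol or under has its saddle points at a median of 24%, the other half at 28%: in this class the bonds have come less far at the saddle points of the more downhill steps; this step is of the more downhill half. Over 116 classes computed alike the classes' saddle points lie at a median of 27% in the most downhill third of the classes, by their median reaction energies (-107.7 kcal/mol to -31.9 kcal/mol), of 40% in the middle third and of 51% in the third at the uphill end (-6.0 kcal/mol to +37.8 kcal/mol); this step's class, at -41.7 kcal/mol, stands in the first third; for related steps textbooks know this direction, the more downhill the earlier the saddle point, as the Hammond postulate. On a next step of this step's class allow for 6 points to either side of the class's median: eight of ten or more of its steps lie within that; less far the more downhill that next step is. A basis as small as def2-SVP describes oxidised sulfur poorly. This step's reaction energy is better taken from ωB97M-V/def2-TZVP, which on the same geometries gives -57.3 kcal/mol. At ωB97M-V/def2-TZVP the median reaction energy for this step's class would be about -52 kcal/mol in place of -41.7 kcal/mol.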